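The forecaster thought at once of a shift that hands back the molecule it started from. Let us put it on the board: `F[C:2](=[CH2:1])[CH2:7][CH2:5][C:6](F)=[CH2:9]` goes to `F[C:2]([CH2:1][CH2:9][C:6](F)=[CH2:5])=[CH2:7]`. Each of the two inner alkene carbons, C2 and C6, bears a fluorine. C7-C5 breaks in the middle of the chain, and C1-C9 forms between the two methylene ends. What stands on the right is the compound on the left with its atoms renamed.

From that sameness the forecaster reasoned that the transition state should sit at the midpoint of the path, with the forming and the breaking bond equally long. On the distances the forecaster argued from the fluorines. It thought that a fluorine on the middle carbon of each three-carbon fragment would work against radical character of the allyl kind. The forecaster pictured a tighter transition state of a cyclohexanediyl kind, and it expected both partial bonds to be shorter than in the compound without fluorine. On the energy the forecaster assumed that such a tight geometry would be stabilised, with the fluorinated carbons expected to become tetrahedral in character. The barrier should then come out somewhat below that of the compound without fluorine.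

Now we turn to the calculation, and we begin with the geometry. The reacting atoms form a ring of six atoms at the saddle point, in a chair, and the path has a single stage. At one end of it we find C7-C5 at 1.54 Å at the reactant end of the path, at the other C1-C9 at 1.54 Å at the product end of the path. The optimised saddle point has C1-C9 at 2.05 Å at the transition state. For this new bond, the forecast of 1.85 Å for C1-C9 is 0.20 Å shorter than the calculated value. Across the ring stands C7-C5 at 2.05 Å. The forecast of 1.85 Å for C7-C5 is 0.20 Å shorter than the calculated value.

How far have the bonds come at that point? One convention for what we write next: by bond order is meant the Wiberg bond order in the IAO basis, by charge the IAO charge, at B3LYP-D3(BJ)/def2-SVP. We get a bond order of 0.49 for C1-C9 at the transition state and a bond order of 0.49 for C7-C5. The four bonds along the two fragments show a bond order of 1.39 for C2-C7, a bond order of 1.39 for C5-C6 and a bond order of 1.39 for C1-C2, and with them goes a bond order of 1.39 for C6-C9. In the count of progress, on average the two forming and breaking bonds stand at 50% of their change in bond order. As to where the saddle point lies on the path, the blind forecast that the transition state would be central holds: the transition state is central.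

What remains on the board is the height of the climb. Our convention for the energies: the level is ωB97M-V/def2-TZVP//B3LYP-D3(BJ)/def2-SVP in the gas phase and the energies are given in electronic energy, unless something else is named; a barrier is counted from the reactant at its lowest located minimum. The two sides are one compound, and the computation returns a 0.0 kcal/mol reaction energy in electronic energy between the separate, relaxed molecules of the two sides at ωB97M-V/def2-TZVP//B3LYP-D3(BJ)/def2-SVP in the gas phase. A surrounding medium is tried as well: going from the gas phase to the SMD (solvation model based on density) continuum model of acetonitrile at B3LYP-D3(BJ)/def2-SVP, in electronic energy, moves the barrier, counted from the reactant at its lowest located minimum, by 0.7 kcal/mol, which counts as about the same. For the climb itself we write down a 40.2 kcal/mol barrier in electronic energy above the reactant at its lowest located minimum at ωB97M-V/def2-TZVP//B3LYP-D3(BJ)/def2-SVP in the gas phase. On this last number, the blind forecast of 29.0 kcal/mol for the barrier in electronic energy above the reactant at its lowest located minimum at ωB97M-V/def2-TZVP//B3LYP-D3(BJ)/def2-SVP in the gas phase lies 11.2 kcal/mol under the calculated value.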